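`[Pd+:3]<-1<-2(<-[CH:4](=[CH2:5]2)C#N)(<-[P:2](C)(C)CCC[P:6]1(C)C)[c:1]1cc2c(nc(s2)Nc2oc(Oc3ccccc3)nn2)cc1`

How high is the barrier for this step? Start from the drawing, where everything that matters sits on a palladium atom, Pd3.

`[Pd+:3]<-1<-2(<-[CH:4](=[CH2:5]2)C#N)(<-[P:2](C)(C)CCC[P:6]1(C)C)[c:1]1cc2c(nc(s2)Nc2oc(Oc3ccccc3)nn2)cc1>>[Pd+:3]<-1<-2(<-[P:2](C)(CCC[P:6]1(C)C)C)[C@H:4](C#N)[CH2:5][c:1]12ccc2nc(sc2c1)Nc1nnc(o1)Oc1ccccc1`

The origin of both geometries and energies is OrbMol v2, which is a neural network potential. Pd3 carries an aryl group through C1, and that carbon belongs to the benzene ring of a benzothiazole. The thiazole ring carries an amino link to an oxadiazole ring, and the oxadiazole holds a phenoxy group. Arrows in the drawing mark atoms through which ligands lend electrons to the metal, and neighbouring carbons with arrows are held side-on as one unit. Here the side-on partner is the alkene C4-C5, with a cyano group on C4 and only hydrogens on C5. At the start Pd3 bears bis(dimethylphosphino)propane. That ligand ties P2 and P6 into a ring with the metal. The step is the shift of an aryl carbon from cationic palladium to a bound alkene. In the drawing C1-C5 forms while Pd3-C5 breaks, Pd3-C1 loosens and C4-C5 drops from a double to a single bond. In the product the cyano group still sits on C4, and C4 is now bonded to Pd3.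

The drawing leaves some things open. What charge does the complex carry? The whole carries a single positive charge, and no counterion was included. Does the aryl carbon leave Pd3 altogether? At the end C1 still fills a site on Pd3, and the drawing gives this looser hold as an arrow. Which atoms sit opposite each other on Pd3, before and after? On Pd3, C1 lies opposite P6 at the start and C4 opposite P2 at the end, and no rearranged form was calculated. Does the alkene need to turn before the aryl carbon can move? At the start the alkene already lies in the plane of the other ligands, and the cost of turning it from an upright form is not counted.

On to the shape along the path, starting with the bond being made. C1-C5 is 2.08 Å at the saddle, against 2.59 Å in the first minimum and 1.52 Å in the second minimum. At the saddle point C4-C5 measures 1.42 Å; it is 1.36 Å in the first minimum and 1.53 Å in the second minimum. Then come the carbon contacts to the metal. Pd3-C1 moves from 2.07 Å in the first minimum to 2.14 Å in the transition structure. Pd3-C5 is 2.36 Å in the first minimum, 2.32 Å in the transition structure and 2.72 Å in the second minimum. Pd3-C4 is 2.15 Å at the transition state and 2.08 Å in the second minimum. The phosphorus atoms come last. At the transition state Pd3-P6 stands at 2.31 Å; it is 2.39 Å in the first minimum and 2.25 Å in the second minimum. Pd3-P2 is 2.28 Å in the first minimum, 2.31 Å in the transition state and 2.38 Å in the second minimum.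

Now the energies. OrbMol v2 imitates ωB97M-V/def2-TZVPD, and a small network taught at that level on like steps corrected its electronic energies. Back to the opening question. Barriers are counted from the starting form, in gas-phase electronic energy. The answer is a 4.1 kcal/mol barrier. A single starting conformer underlies the barrier. The second minimum sits 26.9 kcal/mol below the first.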